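`CCOC(=O)C1(C)CC[C:8](=[O+:2][O-:1])CC1`

Start at C8, the ring carbon that reacts. It carries two ring methylene groups and a double bond to O2, and O2 carries O1. As drawn, O2 has a formal plus charge and O1 a formal minus charge. The ring itself has six carbons. Opposite C8 stands a carbon bearing a methyl group and an ethyl ester group, and neither group sits on or next to the reacting atoms. The reaction as drawn is `CCOC(=O)C1(C)CC[C:8](=[O+:2][O-:1])CC1>>CCOC(=O)[C@]1(C)CC[C@@:8]2(CC1)[O:2][O:1]2`. As drawn, from left to right, this step is a closure of a carbonyl oxide to a dioxirane.

Reading across the arrow, C8-O1 forms as a new bond, and C8-O2 drops to a single bond. The drawing shows no bond breaking. The product has a three-membered ring holding two oxygens.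

This leaves several open questions. How far has the new bond come at the saddle point, and what has become of the double bond meanwhile? Does O1, drawn with the minus charge, keep its charge on the way to C8? What happens to the charge on C8?

The calculation locates a transition state with a single imaginary frequency of 421i cm-1, and the optimised structure has C8-O1 at 2.04 Å at the transition state. In the product, the ring has C8-O1 at 1.39 Å at the product end of the path.

Bond orders are Wiberg bond orders in the IAO basis and charges are IAO charges, at B3LYP-D3(BJ)/def2-SVP. The saddle point has a C8-O1 bond order of 0.33 at the transition state and a C8-O2 bond order of 1.36. C8-O1 has covered 7% of the way to its product bond order. The saddle point is early. The path runs in one stage.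

Now the charges on the two atoms joining up. The oxygen end shows O1 with a charge of -0.48 e at the reactant end of the path and O1 with a charge of -0.46 e at the transition state. The carbon end shows C8 with a charge of 0.31 e at the reactant end of the path and C8 with a charge of 0.43 e at the transition state.

How high is the climb, and where does the step end? Energies are given in electronic energy at PBE0-D3(BJ)/def2-SVP//B3LYP-D3(BJ)/def2-SVP in the gas phase and a barrier is counted from the reactant at its lowest located minimum, unless something else is named. The climb comes out as a barrier of 27.6 kcal/mol above the reactant at its lowest located minimum, in electronic energy at PBE0-D3(BJ)/def2-SVP//B3LYP-D3(BJ)/def2-SVP in the gas phase. The step closes with a reaction energy of -24.1 kcal/mol between the reactant and the product, each at its lowest located minimum, in electronic energy at PBE0-D3(BJ)/def2-SVP//B3LYP-D3(BJ)/def2-SVP in the gas phase.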